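`COC(=O)[C:5]#[N+:6][O-:3].O=S(=O)(c1ccc(Cl)cc1)[C:9]#[N:1]`

Which bonds have to be made and broken, C5-N1 and O3-C9 among them, in `COC(=O)[C:5]#[N+:6][O-:3].O=S(=O)(c1ccc(Cl)cc1)[C:9]#[N:1]>>COC(=O)[c:5]1[n:6][o:3][c:9](S(=O)(=O)c2ccc(Cl)cc2)[n:1]1`?

The step drawn here, read from left to right, is a 1,3-dipolar cycloaddition of a nitrile oxide to a cyano group.

Two bonds form: C5-N1 joins the carbon end of the nitrile oxide to the nitrogen of the cyano group, and O3-C9 joins its oxygen end to the carbon of the cyano group. No bond breaks as drawn, and no atom leaves either molecule. In the nitrile oxide, `COC(=O)[C:5]#[N+:6][O-:3]`, C5 is triple-bonded to N6, which carries a positive formal charge and is singly bonded to O3, which carries a negative formal charge. C5 bears a methyl ester group, attached through its carbonyl carbon. In the cyano compound, `[N:1]#[C:9]S(=O)(=O)c1ccc(Cl)cc1`, C9 is triple-bonded to N1 and bears a sulfonyl group, whose sulfur also carries a benzene ring with a chlorine para to the sulfur. The product, `COC(=O)[c:5]1[n:6][o:3][c:9](S(=O)(=O)c2ccc(Cl)cc2)[n:1]1`, is neutral and contains a five-membered ring that runs C5, N6, O3, C9, N1 and back to C5. Drawn with alternating single and double bonds, this ring has C5-N6 as a double bond, down from a triple bond, and N1-C9 as a double bond, also down from a triple bond. Both formal charges of the nitrile oxide are gone from the product.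

The structures are the gas-phase ones throughout, and a solvent model is laid on them in single-point calculations; each barrier stands above the separated molecules; one level serves throughout, B3LYP-D3(BJ)/def2-SVP, and the energies are electronic.

The barrier of this step is 7.4 kcal/mol in the gas phase, 9.6 kcal/mol in a conductor-like polarizable continuum model of acetonitrile; that makes a shift of +2.2 kcal/mol.

Among the steps counted for the class, 67 in all, the same change of medium shifts the barrier by +3.7 kcal/mol in the median, and by +2.7 kcal/mol to +5.1 kcal/mol in eight of ten; this step, itself not counted, lies below that span.

As for a further step of this class, the barrier in the conductor-like model of acetonitrile is estimated as the one in the gas phase plus 3.7 kcal/mol, in most cases within 1.4 kcal/mol (so far does the span reach from its median); the margin is on the shift alone, not on how true the continuum model is.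

Worked through for this step, 7.4 kcal/mol plus 3.7 kcal/mol equals 11.1 kcal/mol, and the calculation in the conductor-like model of acetonitrile has 9.6 kcal/mol, a distance of 1.5 kcal/mol, outside the margin; had nothing been added, 2.2 kcal/mol would lie between the two.

How often such an estimate holds was counted on some computed cases of the class; for further cases it may hold less often.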